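Groups first, for this step: `CN(C)C(=O)[C:6]#[N+:2][N-:4]C.N#CC[N:7]=[CH2:3]>>CN(C)C(=O)[C:6]1=[N:2][N:4](C)[CH2:3][N:7]1CC#N`. Partner A is `C[N-:4][N+:2]#[C:6]C(=O)N(C)C`, which bears N2, N4 and C6, and partner B is `[CH2:3]=[N:7]CC#N`, which bears C3 and N7. In partner A, C6 carries the dimethylamide group and is triple-bonded to N2, which bears a formal positive charge. N4 bears the formal negative charge and a methyl group. In partner B, N7 carries a methylene with the cyano group on it, and its double bond goes to C3, a methylene end.

As drawn, from left to right, this step is a 1,3-dipolar cycloaddition of a nitrile imine to an imine.

Two bonds form, C6-N7 and N4-C3, and the product `C[N:4]1[CH2:3][N:7](CC#N)[C:6](C(=O)N(C)C)=[N:2]1` is a five-membered ring. In that product C6-N2 drops to a double bond and N7-C3 drops to a single bond. N4-N2 is drawn single on both sides of the arrow.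

Things to work through: how long are the new bonds at the saddle point, how far has each come, and where on the path does that point lie? Which partner gives electrons? How high is the climb, and where does the step end?

Geometry: the saddle point shows lengths of 2.23 Å for C6-N7 and 2.15 Å for N4-C3 at the transition state. The finished ring has C6-N7 at 1.42 Å at the product end of the path and N4-C3 at 1.46 Å.

By bond order is meant the Wiberg bond order in the IAO basis, by charge the IAO charge, at B3LYP-D3(BJ)/def2-SVP. For progress, C6-N7 has made 25% of its change in bond order at the transition state, and N4-C3 has made 31% of its change in bond order. On average the two forming bonds stand at 28% of their change in bond order. The three bonds among the drawn framework stand at a bond order of 2.04 for C6-N2, a bond order of 1.62 for N7-C3 and a bond order of 1.44 for N4-N2. Placing this point on the path: the transition state is early, and along the path the bonds change in one stage.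

Now the direction of electron flow. Partner A has given up 0.10 e of charge at the transition state, and partner B has taken up 0.10 e of charge at the transition state. On the orbital side, the gap from the HOMO of partner B to the LUMO of partner A at B3LYP-D3(BJ)/def2-SVP, 6.8 eV, is larger than the gap from the HOMO of partner A to the LUMO of partner B at B3LYP-D3(BJ)/def2-SVP, 5.2 eV.

Next, the height of the climb. The setting, unless another is named: electronic energy, ωB97M-V/def2-TZVP//B3LYP-D3(BJ)/def2-SVP, the gas phase, with a barrier measured from the complex of the two partners. The calculation gives a barrier of 12.1 kcal/mol above the complex of the two partners, in electronic energy at ωB97M-V/def2-TZVP//B3LYP-D3(BJ)/def2-SVP in the gas phase.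

Last question, the end of the step: the ring closes out with a reaction energy that comes to -52.9 kcal/mol between the minima at the two ends of the path, in electronic energy at ωB97M-V/def2-TZVP//B3LYP-D3(BJ)/def2-SVP in the gas phase.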